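`C[C:9](C#N)=[N+:7]=[N-:6].C[C:4](C1CC1)=[S:5]`

Two bonds have to be made in this step, C9-S5 and N6-C4: `C[C:9](C#N)=[N+:7]=[N-:6].C[C:4](C1CC1)=[S:5]>>C[C@:9]1(C#N)[N:7]=[N:6][C@:4](C)(C2CC2)[S:5]1`. And what has to give way? C9-N7 drops to a single bond, and S5-C4 drops to a single bond. Now read the two molecules off the drawing. C9 is the diazo carbon, carrying a methyl group and a cyano group, and N6 is the terminal nitrogen of the diazo unit. C4 is the thiocarbonyl carbon, carrying a methyl group and a cyclopropyl ring, and S5 is its sulfur. So S5 ends up on C9, N6 ends up on C4, and the product holds a ring of five atoms: C9, N7, N6, C4 and S5. The step drawn here, read from left to right, is a 1,3-dipolar cycloaddition of a diazo compound to a thiocarbonyl group.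

At the saddle point the reacting atoms form a ring of five atoms. That saddle point and the minima on both sides were optimised at B3LYP-D3(BJ)/def2-SVP, and every other level you meet here is a single point on those geometries. What does that leave open? How high is the barrier, and how far does its number differ from one level to the next? Here the level is B3LYP-D3(BJ)/def2-SVP in the gas phase, energies are told in electronic energy and a barrier is measured from the separated molecules, save where something else is named.

There are three other levels, and you take the shifts ahead of the barriers themselves. With the basis set swapped alone, going from B3LYP-D3(BJ)/def2-SVP to B3LYP-D3(BJ)/6-31G(d)//B3LYP-D3(BJ)/def2-SVP, in electronic energy in the gas phase, moves the barrier, counted from the separated molecules, by 0.2 kcal/mol: the two values count as about the same. What about a new functional with a new basis set? Then going from B3LYP-D3(BJ)/def2-SVP to ωB97M-V/def2-TZVP//B3LYP-D3(BJ)/def2-SVP, in electronic energy in the gas phase, raises the barrier, counted from the separated molecules, by 3.5 kcal/mol. And the remaining level? There going from B3LYP-D3(BJ)/def2-SVP to ωB97X-D/6-311+G(d,p)//B3LYP-D3(BJ)/def2-SVP, in electronic energy in the gas phase, raises the barrier, counted from the separated molecules, by 4.9 kcal/mol.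

How high is the barrier itself, level by level? The barrier in electronic energy above the separated molecules in the gas phase, always with the saddle point and the minima on both sides as optimised at B3LYP-D3(BJ)/def2-SVP, comes to 5.6 kcal/mol at B3LYP-D3(BJ)/def2-SVP, 5.8 kcal/mol at B3LYP-D3(BJ)/6-31G(d), 9.1 kcal/mol at ωB97M-V/def2-TZVP and 10.5 kcal/mol at ωB97X-D/6-311+G(d,p).

Now turn to the other end of the step, the ring of the product with C9-S5 and N6-C4 in place. How does its energy stand against the separate molecules? The optimised minima give a reaction energy of -22.2 kcal/mol at B3LYP-D3(BJ)/def2-SVP in the gas phase, in electronic energy, between the separate, relaxed molecules of the two sides. With the basis set swapped alone, you get a reaction energy of -23.6 kcal/mol at B3LYP-D3(BJ)/6-31G(d)//B3LYP-D3(BJ)/def2-SVP in the gas phase, in electronic energy, between the separate, relaxed molecules of the two sides. The next single point yields a reaction energy of -29.2 kcal/mol at ωB97M-V/def2-TZVP//B3LYP-D3(BJ)/def2-SVP in the gas phase, in electronic energy, between the separate, relaxed molecules of the two sides. The remaining one yields a reaction energy of -26.5 kcal/mol at ωB97X-D/6-311+G(d,p)//B3LYP-D3(BJ)/def2-SVP in the gas phase, in electronic energy, between the separate, relaxed molecules of the two sides.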